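Question: how high is the barrier of this step, and what number does it take as the kind of energy and the level of theory change?

In the reactant `C[O:7][C:3][CH2:2]C1CC1`, C3 bears the methoxy group through O7 and is joined to C2, and C2 carries the cyclopropyl ring and H2. C3 has no hydrogen as drawn. The product is `C[O:7]/[CH:3]=[CH:2]\C1CC1`, in which C3 holds the former H2 beside the methoxy group and C2 keeps the cyclopropyl ring. The bond H2-C3 forms, H2-C2 breaks, and C2-C3 rises to a double bond. The three-membered ring is drawn alike on both sides. As drawn, from left to right, this step is a 1,2-shift of hydrogen in a singlet carbene.

Three things are open. How high does the saddle point stand above the reactant? How does that height shift from one kind of energy to the next? How far apart do the levels of theory place it?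

Unless the sentence names something else, read every energy as electronic energy at ωB97M-V/def2-TZVP on geometries from B3LYP-D3(BJ)/def2-SVP in the gas phase and every barrier as measured from the reactant at its lowest located minimum. In the calculation the step faces a 20.3 kcal/mol barrier in electronic energy above the reactant at its lowest located minimum at ωB97M-V/def2-TZVP//B3LYP-D3(BJ)/def2-SVP in the gas phase.

Zero-point energy is the first term to bring in, and with it the step faces an 18.1 kcal/mol barrier in electronic energy with zero-point energy above the reactant at its lowest located minimum at ωB97M-V/def2-TZVP//B3LYP-D3(BJ)/def2-SVP in the gas phase. Enthalpy is the next kind, and the step then has an 18.0 kcal/mol barrier in enthalpy above the reactant at its lowest located minimum at ωB97M-V/def2-TZVP//B3LYP-D3(BJ)/def2-SVP in the gas phase. Free energy comes next, with an 18.0 kcal/mol barrier in free energy (harmonic, 1 atm) above the reactant at its lowest located minimum at ωB97M-V/def2-TZVP//B3LYP-D3(BJ)/def2-SVP in the gas phase. Taken as a shift, the barrier, counted from the reactant at its lowest located minimum, falls by 2.3 kcal/mol when free energy (harmonic, 1 atm) takes the place of electronic energy at B3LYP-D3(BJ)/def2-SVP in the gas phase.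

The treatment of low modes after Grimme gives each vibration an entropy between that of a harmonic oscillator and that of a free rotor, nearer the rotor the softer the vibration, and leaves zero-point energy and enthalpy harmonic. So treated, the step has an 18.2 kcal/mol barrier in free energy (low modes after Grimme, 1 atm) above the reactant at its lowest located minimum at ωB97M-V/def2-TZVP//B3LYP-D3(BJ)/def2-SVP in the gas phase. In the same terms, the barrier, counted from the reactant at its lowest located minimum, falls by 2.1 kcal/mol when free energy (low modes after Grimme, 1 atm) takes the place of electronic energy at B3LYP-D3(BJ)/def2-SVP in the gas phase.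

The standard state is the last choice of this kind. Harmonic free energy then stands at an 18.0 kcal/mol barrier in free energy (harmonic, 1 M) above the reactant at its lowest located minimum at ωB97M-V/def2-TZVP//B3LYP-D3(BJ)/def2-SVP in the gas phase. The treatment after Grimme, at that same standard state, stands at an 18.2 kcal/mol barrier in free energy (low modes after Grimme, 1 M) above the reactant at its lowest located minimum at ωB97M-V/def2-TZVP//B3LYP-D3(BJ)/def2-SVP in the gas phase.

What remains is the method, with the structures left as they are. On the geometries optimised at B3LYP-D3(BJ)/def2-SVP, the saddle point's and those of the minima on both sides, the barrier in electronic energy above the reactant at its lowest located minimum in the gas phase comes to 19.0 kcal/mol at B3LYP-D3(BJ)/def2-SVP, 17.3 kcal/mol at PBE0-D3(BJ)/def2-SVP, 20.2 kcal/mol at ωB97X-D/6-311+G(d,p) and 20.3 kcal/mol at ωB97M-V/def2-TZVP. Starting from the level of the geometries, in electronic energy in the gas phase, the change from B3LYP-D3(BJ)/def2-SVP to PBE0-D3(BJ)/def2-SVP//B3LYP-D3(BJ)/def2-SVP lowers the barrier, counted from the reactant at its lowest located minimum, by 1.7 kcal/mol. From that same starting point, in electronic energy in the gas phase, the change from B3LYP-D3(BJ)/def2-SVP to ωB97X-D/6-311+G(d,p)//B3LYP-D3(BJ)/def2-SVP raises the barrier, counted from the reactant at its lowest located minimum, by 1.2 kcal/mol.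

The step has a reaction energy that comes to -39.5 kcal/mol in electronic energy between the minima at the two ends of the path at ωB97M-V/def2-TZVP//B3LYP-D3(BJ)/def2-SVP in the gas phase. It shows a reaction energy that comes to -43.5 kcal/mol in electronic energy between the minima at the two ends of the path at B3LYP-D3(BJ)/def2-SVP in the gas phase.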